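Start with the drawing: `COC[C:3]1=[CH:2]CCC1.C[C:8](=[O:10])[O:9][OH:5]>>COC[C@:3]12CCC[C@H:2]1[O:5]2.C[C:8]([OH:10])=[O:9]`. C3 carries a methoxymethyl group, and C2 carries one hydrogen. C3 is doubly bonded to C2. The drawn ring has five members. In the other molecule, O5 carries H5 and is joined to O9. O9 is joined to C8, which also carries O10 and a methyl group.

As drawn, from left to right, this step is an epoxidation of an alkene by a peracid (the Prilezhaev reaction).

What must change? C3-O5 forms, C2-O5 forms and H5-O10 forms, while O5-H5 breaks and O5-O9 breaks.

How high should the barrier be? The forecaster judged the trisubstituted alkene to be nucleophilic. It reasoned that the oxygen of the methoxymethyl group should pull slightly by induction and raise the barrier a little. It expected a barrier somewhat below that of a simple disubstituted alkene.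

And how much energy should the step release? The forecaster reasoned that a carbon-carbon pi bond and a weak oxygen-oxygen bond would be traded for two carbon-oxygen sigma bonds. It expected the three-membered ring to eat into that gain, and it judged that the step should still run downhill. It thought the extra substitution should add slightly to the gain.

Any figure needs its convention first: unless the sentence names something else, read every energy as electronic energy at ωB97M-V/def2-TZVP on geometries from B3LYP-D3(BJ)/def2-SVP in the gas phase and every barrier as measured from the separated molecules. The calculation finds a barrier of 18.8 kcal/mol at ωB97M-V/def2-TZVP//B3LYP-D3(BJ)/def2-SVP in the gas phase, in electronic energy, above the separated molecules. On the height of the climb, the blind forecast of 15.0 kcal/mol for the barrier in electronic energy above the separated molecules at ωB97M-V/def2-TZVP//B3LYP-D3(BJ)/def2-SVP in the gas phase lies 3.8 kcal/mol under the calculated value.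

But which energy is meant by "the barrier"? Zero-point energy gives a barrier of 18.6 kcal/mol at ωB97M-V/def2-TZVP//B3LYP-D3(BJ)/def2-SVP in the gas phase, in electronic energy with zero-point energy, above the separated molecules. Enthalpy brings a barrier of 18.7 kcal/mol at ωB97M-V/def2-TZVP//B3LYP-D3(BJ)/def2-SVP in the gas phase, in enthalpy, above the separated molecules. Free energy comes next, with a barrier of 29.4 kcal/mol at ωB97M-V/def2-TZVP//B3LYP-D3(BJ)/def2-SVP in the gas phase, in free energy (harmonic, 1 atm), above the separated molecules. The treatment of low modes yields a barrier of 31.0 kcal/mol at ωB97M-V/def2-TZVP//B3LYP-D3(BJ)/def2-SVP in the gas phase, in free energy (low modes after Grimme, 1 atm), above the separated molecules.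

One choice is still open. The standard state of a free energy of dissolved molecules names the reference concentration, a fixed molarity in place of a fixed pressure, at which each molecule is counted. Harmonic modes on that footing give a barrier of 27.5 kcal/mol at ωB97M-V/def2-TZVP//B3LYP-D3(BJ)/def2-SVP in the gas phase, in free energy (harmonic, 1 M), above the separated molecules. The low-mode treatment on the same footing arrives at a barrier of 29.1 kcal/mol at ωB97M-V/def2-TZVP//B3LYP-D3(BJ)/def2-SVP in the gas phase, in free energy (low modes after Grimme, 1 M), above the separated molecules.

What about the method itself? Across the levels, the barrier in electronic energy above the separated molecules in the gas phase, always with the saddle point and the minima on both sides as optimised at B3LYP-D3(BJ)/def2-SVP, comes to 6.3 kcal/mol at B3LYP-D3(BJ)/def2-SVP, 11.8 kcal/mol at B3LYP/6-31G(d), 10.6 kcal/mol at PBE0-D3(BJ)/def2-SVP, 13.2 kcal/mol at PBE0-D3(BJ)/def2-TZVP and 18.8 kcal/mol at ωB97M-V/def2-TZVP. Set against the level of the geometries, in electronic energy in the gas phase, the change from B3LYP-D3(BJ)/def2-SVP to B3LYP/6-31G(d)//B3LYP-D3(BJ)/def2-SVP raises the barrier, counted from the separated molecules, by 5.5 kcal/mol. The same comparison continues: in electronic energy in the gas phase, the change from B3LYP-D3(BJ)/def2-SVP to PBE0-D3(BJ)/def2-SVP//B3LYP-D3(BJ)/def2-SVP raises the barrier, counted from the separated molecules, by 4.3 kcal/mol. One more entry remains: in electronic energy in the gas phase, the change from B3LYP-D3(BJ)/def2-SVP to PBE0-D3(BJ)/def2-TZVP//B3LYP-D3(BJ)/def2-SVP raises the barrier, counted from the separated molecules, by 6.9 kcal/mol.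

Does a surrounding continuum move the barrier? At B3LYP-D3(BJ)/def2-SVP, in electronic energy, a conductor-like polarizable continuum model of acetonitrile in place of the gas phase moves the barrier, counted from the separated molecules, by 0.2 kcal/mol: the two values count as about the same. At B3LYP-D3(BJ)/def2-SVP, in electronic energy, the SMD (solvation model based on density) continuum model of acetonitrile in place of the gas phase raises the barrier, counted from the separated molecules, by 1.3 kcal/mol. Turning to the second solvent, at B3LYP-D3(BJ)/def2-SVP, in electronic energy, a conductor-like polarizable continuum model of toluene in place of the gas phase moves the barrier, counted from the separated molecules, by 0.0 kcal/mol: the two values count as about the same. At B3LYP-D3(BJ)/def2-SVP, in electronic energy, the SMD (solvation model based on density) continuum model of toluene in place of the gas phase raises the barrier, counted from the separated molecules, by 1.4 kcal/mol.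

Where does the step lead? The path has a -60.6 kcal/mol reaction energy at B3LYP-D3(BJ)/def2-SVP in the gas phase, in electronic energy, between the minima at the two ends of the path. The step shows a -60.3 kcal/mol reaction energy at ωB97M-V/def2-TZVP//B3LYP-D3(BJ)/def2-SVP in the gas phase, in electronic energy, between the minima at the two ends of the path. It also has a -54.3 kcal/mol reaction energy at ωB97M-V/def2-TZVP//B3LYP-D3(BJ)/def2-SVP in the gas phase, in electronic energy, between the separate, relaxed molecules of the two sides. The blind forecast of -52.0 kcal/mol for the reaction energy in electronic energy between the separate, relaxed molecules of the two sides at ωB97M-V/def2-TZVP//B3LYP-D3(BJ)/def2-SVP in the gas phase lies 2.3 kcal/mol over the calculated value.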